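Which bonds have to be made and which broken, by atom label, can be read from the drawn reaction `C/[N+:2]([CH2-:7])=[CH:9]\C#N.[CH2:3]=[CH2:1]>>C[N:2]1[CH2:7][CH2:1][CH2:3][C@@H:9]1C#N`. As drawn, from left to right, this step is a 1,3-dipolar cycloaddition of an azomethine ylide to an alkene. C9-C3 and C7-C1 are the two new bonds on the product side, and no pair of atoms bonded on the reactant side is parted on the product side. The ylide `[CH2-:7]/[N+:2](C)=[CH:9]/C#N` is uncharged overall and carries separated formal charges: plus on N2, minus on C7, a methylene end. C9, its other end, bears a cyano group and one hydrogen and is doubly bonded to N2 as drawn. Ethene `[CH2:3]=[CH2:1]` supplies C1 and C3, two methylene carbons joined by a double bond. C3-C1 drops to a single bond. The product `C[N:2]1[CH2:7][CH2:1][CH2:3][C@@H:9]1C#N` is a pyrrolidine, a five-membered ring of N2, C7, C1, C3 and C9, with no formal charge on any atom. The double bond from C9 to N2 is a single bond on this side. C9 is drawn as a stereocentre in the product.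

In this class two molecules become one; everything here is at B3LYP-D3(BJ)/def2-SVP in the gas phase, the geometries and harmonic frequencies too; for both reaction energies the reactant side's energy is taken off the product side's: a difference between the separate, relaxed molecules of the two sides. For this step the calculation gives a reaction energy of -59.4 kcal/mol in electronic energy and of -53.5 kcal/mol with zero-point energy: its correction is +5.9 kcal/mol. Zero-point energy is what vibrations hold even at absolute zero; two molecules end as one, so free motion has turned into further vibrations, and the product side holds more zero-point energy. Across all classes, over 22,029 computed steps in which two molecules become one (none larger than 28 non-hydrogen atoms), the correction has a median of +4.5 kcal/mol, and four in five lie between +3.4 kcal/mol and +5.6 kcal/mol; for a similar step of a class not counted here: add 4.5 kcal/mol to its electronic reaction energy; margin 1.1 kcal/mol. That count is mostly of cycloadditions, though, and a whole class of any kind can lie outside its margin. Among 449 counted steps of this class the median correction is +5.2 kcal/mol; +4.6 kcal/mol to +6.3 kcal/mol holds four in five; this step lies inside that range. With the class known, add 5.2 kcal/mol to a further step's electronic reaction energy to get the one with zero-point energy, with a margin of 1.1 kcal/mol, that range's farthest reach from its median; both margins are on the correction between the two kinds of energy, neither on the level's own error. For this step the count of molecules alone leads to -54.9 kcal/mol, the calculation to -53.5 kcal/mol: a gap of 1.4 kcal/mol, outside the count's margin of 1.1 kcal/mol. By the class's median, -59.4 kcal/mol plus 5.2 kcal/mol, the estimate for this step is -54.2 kcal/mol: a gap of 0.7 kcal/mol to the computed -53.5 kcal/mol, inside the class's margin of 1.1 kcal/mol; of the two the class's rule lands nearer.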